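Question: for the cycloaddition `N#C/[CH:5]=[CH:6]/[CH:4]=[CH2:9].COC(=O)[CH:1]=[CH2:2]>>COC(=O)[C@@H:1]1[C@H:5](C#N)[CH:6]=[CH:4][CH2:9][CH2:2]1`, how high is the barrier, and what happens to that number when the level of theory is changed while the optimised structures are kept?

At the saddle point the reacting atoms C1, C2, C9, C4, C6 and C5 form a ring of six atoms, and every bond that changes lies in this ring. The diene `[CH2:9]=[CH:4]/[CH:6]=[CH:5]/C#N` offers its unsubstituted methylene end C9 and its other end C5, the carbon that bears the cyano group. The alkene `[CH2:2]=[CH:1]C(=O)OC` offers its methylene carbon C2 and the carbon C1, which bears the ester group. C9-C2 forms and C5-C1 forms. C9-C4 drops to a single bond, C6-C5 drops to a single bond, and C2-C1 drops to a single bond. C4-C6 rises to a double bond. The product `COC(=O)[C@H]1CCC=C[C@H]1C#N` is a cyclohexene in which the cyano carbon and the ester carbon are neighbours. The diene reacts in its s-cis form, and the approach is endo.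

The saddle point and the minima on both sides were optimised at B3LYP-D3(BJ)/def2-SVP in the gas phase. Each further level is a single point on those structures. What does each change of level do to the barrier, and by how much? How high is the barrier at each level?

A convention comes before any energy: unless something else is named, an energy here is an electronic energy at B3LYP-D3(BJ)/def2-SVP in the gas phase, and a barrier is counted from the separated molecules.

The shifts are taken in the order of the levels' names. To begin with, in electronic energy in the gas phase, the change from B3LYP-D3(BJ)/def2-SVP to M06-2X/def2-TZVP//B3LYP-D3(BJ)/def2-SVP raises the barrier, counted from the separated molecules, by 6.5 kcal/mol. Next, in electronic energy in the gas phase, the change from B3LYP-D3(BJ)/def2-SVP to ωB97M-V/def2-TZVP//B3LYP-D3(BJ)/def2-SVP raises the barrier, counted from the separated molecules, by 7.6 kcal/mol. Finally, in electronic energy in the gas phase, the change from B3LYP-D3(BJ)/def2-SVP to ωB97X-D/def2-SVP//B3LYP-D3(BJ)/def2-SVP raises the barrier, counted from the separated molecules, by 4.3 kcal/mol.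

Now the barriers themselves, in the same order. The geometry's own level yields a 9.0 kcal/mol barrier in electronic energy above the separated molecules at B3LYP-D3(BJ)/def2-SVP in the gas phase. The single point that comes next has a 15.4 kcal/mol barrier in electronic energy above the separated molecules at M06-2X/def2-TZVP//B3LYP-D3(BJ)/def2-SVP in the gas phase. Then the calculation finds a 16.5 kcal/mol barrier in electronic energy above the separated molecules at ωB97M-V/def2-TZVP//B3LYP-D3(BJ)/def2-SVP in the gas phase. The remaining single point shows a 13.3 kcal/mol barrier in electronic energy above the separated molecules at ωB97X-D/def2-SVP//B3LYP-D3(BJ)/def2-SVP in the gas phase.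

What does the reaction energy come to at these four levels? The optimisation level has a reaction energy of -41.2 kcal/mol in electronic energy between the separate, relaxed molecules of the two sides at B3LYP-D3(BJ)/def2-SVP in the gas phase. Computed next is a reaction energy of -41.5 kcal/mol in electronic energy between the separate, relaxed molecules of the two sides at M06-2X/def2-TZVP//B3LYP-D3(BJ)/def2-SVP in the gas phase. Then comes a reaction energy of -43.8 kcal/mol in electronic energy between the separate, relaxed molecules of the two sides at ωB97M-V/def2-TZVP//B3LYP-D3(BJ)/def2-SVP in the gas phase. The list closes with a reaction energy of -49.8 kcal/mol in electronic energy between the separate, relaxed molecules of the two sides at ωB97X-D/def2-SVP//B3LYP-D3(BJ)/def2-SVP in the gas phase.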